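`CC[C:6](=O)[O:5]/[C:2](C)=[CH:9]\[C:4](C)=[N:8]\C`

Groups at the reacting atoms, as drawn: a propanoyl group on O5, with C6 as its carbonyl carbon, and a methyl group on N8. The step as drawn: `CC[C:6](=O)[O:5]/[C:2](C)=[CH:9]\[C:4](C)=[N:8]\C>>CC[C:6](=O)[N:8](C)/[C:4](C)=[CH:9]\[C:2](C)=[O:5]`. As drawn, from left to right, this step is a 1,5-shift of an acyl group from oxygen to nitrogen. The left-hand molecule is an open chain holding an enol ester and an imine. O5 joins C6 to C2, and C2 carries a methyl group and is double-bonded to C9, a carbon with one hydrogen. C9 is singly bonded to C4, the imine carbon, which carries a methyl group of its own and is double-bonded to N8. The right-hand molecule is also an open chain, an amide and a ketone joined through an alkene: N8 is now the amide nitrogen, bonded to C6, to C4 and to its methyl group, and O5 is the ketone oxygen on C2. The new bond is N8-C6, and O5-C6 is lost. C4-C9 rises to a double bond, and C2-O5 rises to a double bond. N8-C4 drops to a single bond, and C9-C2 drops to a single bond. Only the level of the energy changes: the geometries are those of B3LYP-D3(BJ)/def2-SVP; all energies are electronic energies in the gas phase; by reaction energy is meant the difference between the reactant and the product, each at its lowest located minimum. This step's reaction energy reads -10.6 kcal/mol at B3LYP-D3(BJ)/def2-SVP and -9.3 kcal/mol at ωB97M-V/def2-TZVP, a shift of +1.3 kcal/mol. Within the class, over 156 counted steps, shifts run from +0.7 kcal/mol to +3.4 kcal/mol in eight cases of ten, with a median of +2.6 kcal/mol; among those counted, this step lies inside that span. With a further step of this class in hand, the reaction energy at ωB97M-V/def2-TZVP is estimated as the one at B3LYP-D3(BJ)/def2-SVP plus 2.6 kcal/mol, allowing 1.9 kcal/mol, that span's farthest reach from its median; what the margin covers is the shift's spread among the counted steps, not the error of either level. This step by the rule: -10.6 kcal/mol plus 2.6 kcal/mol comes to -8.0 kcal/mol, against -9.3 kcal/mol at ωB97M-V/def2-TZVP, a gap of 1.3 kcal/mol, inside the margin.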